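The forecaster could see the two drawn reactants, the product, the list of bonds that change and the level at which the answer was wanted; no energy, no length and no bond order was at hand. As drawn, partner A is `[NH2:6][C:7]1(NO)C[CH2:9]1`, which bears H6, N6, C7 and C9, and partner B is `[CH2:5]=[CH:8]C`, which bears C5 and C8. Partner A is a three-membered carbon ring in which C7 carries both an amino group, with N6 and H6, and a hydroxylamino group. Partner B is an alkene with a methyl group on C8 and a terminal methylene end at C5. The product `[H]/[N:6]=[C:7](\C[CH2:9][CH:8](C)[CH3:5])NO` is an open chain. To reach it, C5-H6 forms and C8-C9 forms, while N6-H6 breaks and C9-C7 breaks; C7-N6 rises to a double bond and C8-C5 drops to a single bond. The reacting atoms H6, N6, C7, C9, C8 and C5 close a ring of six atoms at the transition state.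

The forecaster reasoned that the hydrogen would pass from nitrogen to the terminal alkene carbon while the ring carbon swings over to the internal alkene carbon. It reasoned that the two nitrogen substituents on C7 should stabilise positive character growing there as the ring bond stretches, and that this should bring the barrier down. It also argued that a bond from nitrogen to hydrogen and a carbon-carbon bond of the ring would both have to be loosened in the same step, so that the cost should stay that of an ene process between neutral closed-shell partners. The forecaster expected the hydrogen transfer to run somewhat further than the carbon-carbon bond formation, and it guessed the two forming lengths accordingly. The forecaster thought that the energy released on opening the ring would be balanced by the bonds being broken, so that the transition state should lie midway between complex and product.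

Geometry comes next. The optimised saddle point has C5-H6 measuring 1.60 Å at the transition state, against C5-H6 measuring 1.10 Å at the product end of the path. The blind forecast of 1.45 Å for C5-H6 at the transition state was 0.15 Å too short, which counts as a hit. The carbon-carbon contact between the partners appears as C8-C9 measuring 2.34 Å, to be set beside C8-C9 measuring 1.54 Å at the product end of the path. On this second distance, the blind forecast of 2.15 Å for C8-C9 at the transition state was 0.19 Å too short. Within partner A the breaking bonds are found as N6-H6 measuring 1.14 Å and C9-C7 measuring 2.15 Å.

How far each bond has come is a matter of bond orders; bond orders are Wiberg bond orders in the IAO basis and charges are IAO charges, at B3LYP-D3(BJ)/def2-SVP. In these terms C9-C7 stands at 67% of its change in bond order at the transition state, and C8-C9 stands at 39% of its change in bond order. For the hydrogen, N6-H6 stands at 30% of its change in bond order and C5-H6 stands at 26% of its change in bond order. By these bond orders, the guess that the hydrogen transfer would run further than the carbon-carbon bond formation does not hold. On average the four forming and breaking bonds stand at 40% of their change in bond order. Regarding the place of the saddle point on the path, the blind forecast that the transition state would be central holds: the transition state is central.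

For the energies, the level is ωB97M-V/def2-TZVP//B3LYP-D3(BJ)/def2-SVP in the gas phase and the energies are given in electronic energy, unless something else is named; a barrier is counted from the complex of the two partners. The climb from the complex of partner A and partner B is a barrier in electronic energy above the complex of the two partners at ωB97M-V/def2-TZVP//B3LYP-D3(BJ)/def2-SVP in the gas phase that comes to 55.8 kcal/mol. The blind forecast of 33.0 kcal/mol for the barrier in electronic energy above the complex of the two partners at ωB97M-V/def2-TZVP//B3LYP-D3(BJ)/def2-SVP in the gas phase was 22.8 kcal/mol too low.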